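How high is the barrier when a ring swings past its neighbour about the single bond that joins them? The step, each time, is a biaryl-type turn through the plane. Pairs of heteroaromatic rings offer the cases here, and atom labels mark each axis. A neural network potential named OrbMol v2 supplied both geometries and energies.

Compound P, `[CH3:5][c:4]1[c:2](-[c:6]2[c:7]3[CH2:8]CCCCc3nc([c:1]2C#N)N)[s:3]cc1`, hangs a thiophene ring from a pyridine ring through C2-C6, and the pyridine ring also holds an amino group. Of the four atoms beside the axis of compound P, C1 bears a cyano group, C7 belongs to a fused ring, C4 bears a methyl group and S3 is bare. H5 lies on the methyl group, and H8 on the ring carbon attached to C7.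

Compound Q, `S(c1cc[c:16](cc1)-[n:14]1nc[cH:12][c:15]1-[c:13]1[c:9](nc([s:17]1)-c1ccccc1)[CH3:11])(N)(=O)=O`, ties a thiazole ring to a pyrazole ring through C13-C15. A phenyl group sits on the thiazole ring, and a sulfonamide group stands para to C16 on a benzene ring. Around C13-C15 of compound Q, C9 bears a methyl group, S17 is bare, N14 bears an aryl ring and C12 bears a hydrogen. H11 lies on the methyl group.

Compound R, `s1[c:24](ccc1)-[c:22]1[c:23]([c:19]2c([nH]1)ccc[cH:25]2)-[n:20]1[n:26]c(c[c:21]1[CH3:18])C`, joins a dimethylpyrazole ring to an indole through N20-C23. Around N20-C23 of compound R, C22 bears an aryl ring, C19 belongs to a fused ring, C21 bears a methyl group and N26 is bare. The aryl ring is a thiophene, H18 lies on the methyl group, and H25 sits on the benzene ring of the indole, on the carbon attached to C19.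

How do these barriers rank? Barriers start from the first minimum, in gas-phase electronic energy. The calculation gives a climb of 28.0 kcal/mol to the saddle point for compound P. Each barrier comes from one starting conformer only. At the saddle point C4 of compound P faces C7 and S3 faces C1. At the saddle point the twist about C2-C6 of compound P comes to 9°; it is about 65° before the turn and about 80° after the turn. At the saddle point, where C4 of compound P meets C7, H5···H8 is down to 1.86 Å. The end minus the start of compound P is 0.8 kcal/mol, too little to call one the lower. The potential was built to copy ωB97M-V in def2-TZVPD.

The thiazole ring passes the pyrazole ring over a 3.7 kcal/mol barrier for compound Q. In the flat form of compound Q C9 lines up with C12, and S17 with N14. At the transition state the twist of one ring against the other of compound Q comes to 0°; it is about 60° before the turn and about 65° after the turn. A turn about N14-C16 of compound Q comes with the motion. Where C9 of compound Q passes C12, H11···H12 closes to 2.25 Å in the transition structure. The end minus the start of compound Q is 0.1 kcal/mol, too little to call one the lower. Each molecule has one computed saddle point here, and others may exist.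

The pyrazole ring swings past the indole over a barrier of 14.1 kcal/mol for compound R. At the saddle point C21 of compound R faces C19 and N26 faces C22. The twist about N20-C23 of compound R reads 1° in the transition state, against about 85° before the turn and about 80° after the turn. C22-C24 of compound R turns as well on the way. Where C21 of compound R passes C19, the nearest approach is H18···H25 at 1.97 Å.

Ranked by rising barrier: compound Q, compound R, compound P. End minus start of compound R is 0.1 kcal/mol, too little to call one the lower. These are different molecules, so a gap in barrier need not come from the axis alone.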